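Begin at the reactant end of the path, before any bond has started to change. Take the step as drawn: `C[Si](C)(C)CC[CH:8]=[O+:1][BH3-:9]>>C[Si](C)(C)CC[CH2:8][O:1][BH2:9]`. As drawn, from left to right, this step is a hydride shift from boron to carbon in the Lewis adduct of a borane and a carbonyl compound.

What do you have in front of you at this end? One molecule, `[BH3-:9][O+:1]=[CH:8]CC[Si](C)(C)C`. Read it from the left. You meet a boron atom, B9, with three hydrogens on it and a formal negative charge. Its fourth neighbour is O1, which bears a formal positive charge. O1 is joined by a double bond to C8. So the carbonyl compound is an aldehyde, and the borane is bound through the carbonyl oxygen.

What sits on the reacting atoms? Of the three hydrogens on B9, the one to watch is H9. The other two stay on boron on both sides of the arrow. C8 bears one hydrogen of its own and a carbon chain. Go along that chain and you pass two methylene groups in a row, then reach a silicon atom that carries three methyl groups. The trimethylsilyl group therefore stands on no reacting atom: two methylene groups lie between it and C8.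

Now the other end. What has become of the molecule? It is still one molecule, `[BH2:9][O:1][CH2:8]CC[Si](C)(C)C`, and its formal charges are gone. Read from the left again: a boron with two hydrogens, then oxygen, then a methylene group, which is C8 with the former H9 and its original hydrogen on it, then the same chain out to silicon.

Which bonds change between the two drawings? H9-C8 forms. B9-H9 breaks. C8-O1 drops to a single bond. B9-O1 is drawn as a single bond on both sides of the arrow. The three heavy atoms keep their sequence, B9, O1, C8, and H9 passes from one end of that sequence to the other. Nothing comes apart and no second molecule enters: one structure goes in and one comes out. The chain and the silicon with its methyl groups are drawn alike on both sides.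

At B3LYP-D3(BJ)/def2-SVP in the gas phase: electronic energies, counted from the minimum at the reactant end of the path; a bond's progress is the share made of its change in Wiberg bond order between the path's two ends. The step has a barrier of 15.4 kcal/mol and a reaction energy of -35.0 kcal/mol. The saddle point in numbers: H9-C8 2.09 Å (bond order 0.06) and B9-H9 1.24 Å (bond order 0.88). There the two forming and breaking bonds have come 6% of their way on the mean; in its class, 186 steps computed alike, the median is 10% and eight of ten lie between 4% and 14%: this step lies inside that span. Halved at the median of their reaction energies, -37.5 kcal/mol, these steps show a median of 12% at the saddle points of the more downhill half and of 9% in the other half: 3 points apart, the more downhill half the further along, but step by step the tie is weak (a correlation of -0.24 between reaction energy and progress; short of -0.50): in this class the two halves do not part clearly; this step is of the less downhill half. Beside two other classes computed alike, from the most downhill on, each with its median reaction energy and the median of how far the bonds have come at its saddle points: this step's class, 186 steps: -37.5 kcal/mol, 10%; a transfer of two hydrogens from an amine borane to an imine, 57 steps: -19.8 kcal/mol, 38%; a four-electron ring opening of a 1-azetine, 338 steps: -6.2 kcal/mol, 47%. On a next step of this step's class allow for 6 points to either side of the class's median: eight of ten or more of its steps lie within that.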